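On seeing the structures, the forecaster thought of a ring closure run in its unfavourable direction. The open chain is `C/C=C(\N)C(=O)O` and the ring is `CC1OC(O)=C1N`, or with labels on the reacting atoms `C/[CH:2]=[C:6](\N)[C:9](O)=[O:4]>>C[CH:2]1[O:4][C:9](O)=[C:6]1N`. Read off the drawing, the carbonyl oxygen O4 has to reach the alkene carbon C2, and C2-O4 forms. That closes a ring of four atoms, made of C2, O4, C9 and C6. C6-C2 drops to a single bond, C9-C6 rises to a double bond, and C9-O4 drops to a single bond. The methyl group stays on C2, the amino group on C6 and the hydroxyl group on C9.

The forecaster reasoned that a small ring holding two trigonal carbons should lie above the open chain in energy. It reasoned that giving up the conjugated chain would add to that cost. The forecaster argued that the amino group on C6 would stabilise the open form and so push the barrier up. It thought the hydroxyl group on C9 would do likewise, and it expected the methyl group on C2 to be a spectator. From a climb of this kind the forecaster inferred that the transition state should come late and look like the ring. It therefore expected the new carbon-oxygen contact to be on the short side at the saddle point.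

Now to the geometry that the calculation gives. The saddle point has a single imaginary frequency of 597i cm-1, and the reacting atoms form the ring of four there. It shows C2-O4 at 1.92 Å at the transition state. The closed ring has C2-O4 at 1.49 Å at the product end of the path. For what comes next, by bond order is meant the Wiberg bond order in the IAO basis, by charge the IAO charge, at B3LYP-D3(BJ)/def2-SVP. The calculation finds C2-O4 with a bond order of 0.53 at the transition state, and C2-O4 stands at 58% of its change in bond order. The other three bonds of the ring appear as C6-C2 with a bond order of 1.15, C9-C6 with a bond order of 1.41 and C9-O4 with a bond order of 1.26. As for the sequence, along the path the bonds change in one stage. The charges at the two ends of the new bond are worth a look as well. The calculation puts a charge of -0.17 e on C2 at the reactant end of the path and a charge of -0.46 e on O4. At the top of the path it gives a charge of 0.11 e on C2 at the transition state and a charge of -0.48 e on O4.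

How high is the climb? On the convention, what follows is electronic energy at ωB97M-V/def2-TZVP on geometries from B3LYP-D3(BJ)/def2-SVP in the gas phase wherever nothing else is named, with each barrier counted from the minimum at the reactant end of the path. According to the calculation, the same saddle point gives a barrier in electronic energy above the minimum at the reactant end of the path in the gas phase of 64.6 kcal/mol at B3LYP-D3(BJ)/def2-SVP, 64.6 kcal/mol at M06-2X/def2-TZVP and 62.2 kcal/mol at ωB97M-V/def2-TZVP. For the ring against the open chain the calculation gives a reaction energy of 44.2 kcal/mol in electronic energy between the minima at the two ends of the path at ωB97M-V/def2-TZVP//B3LYP-D3(BJ)/def2-SVP in the gas phase.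

That leaves the three guesses, one at a time. On the length of the new bond, the blind forecast of 1.95 Å for C2-O4 at the transition state came out 0.03 Å too long, which counts as a hit. On where the saddle point lies along the path, the blind forecast that the transition state would be late does not hold: the saddle point is central. On the height of the climb, the blind forecast of 42.0 kcal/mol for the barrier in electronic energy above the minimum at the reactant end of the path at ωB97M-V/def2-TZVP//B3LYP-D3(BJ)/def2-SVP in the gas phase came out 20.2 kcal/mol too low.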